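`COc1ccccc1[C:1]1=[C:10](Cl)[C:4](=[O:3])[C:8](=[O:2])[O:9]1>>COc1ccccc1[C:1]([C:10](Cl)=[C:4]=[O:3])=[O:9].[C-:8]#[O+:2]`

`CC(=O)c1ccc([C:1]2=[C:10](Cl)[C:4](=[O:3])[C:8](=[O:2])[O:9]2)cc1>>CC(=O)c1ccc([C:1]([C:10](Cl)=[C:4]=[O:3])=[O:9])cc1.[C-:8]#[O+:2]`

Each of the two reactions drawn here, read from left to right, is a loss of carbon monoxide from a furan-2,3-dione to an alpha-oxoketene.

The two reactions differ in one place, the aryl group on C1. In the 2-methoxyphenyl member a methoxy group stands on the benzene carbon adjacent to the one bound to C1; in the 4-acetylphenyl member an acetyl group stands on the benzene carbon opposite that one. The rest of the drawing is common to both. Each reactant holds a five-membered ring of C1, C10, C4, C8 and O9. C1 and C10 are joined by a double bond, and C10 carries a chlorine atom. C4 and C8 are adjacent carbonyl carbons, with O3 on C4 and O2 on C8, and O9 closes the ring between C8 and C1. Two bonds break, O9-C8 and C8-C4, and C8 leaves the ring with O2. C8-O2 becomes the triple bond of carbon monoxide. In the remaining chain, O9-C1 rises to a double bond, C10-C1 drops to a single bond, and C4-C10 rises to a double bond. The aryl group therefore sits on C1, an atom that keeps all its neighbours while its bonds to O9 and C10 change, and C1 is next to O9, one end of a breaking bond. The methoxy and acetyl groups themselves stand on the benzene ring, away from the reacting atoms. The products are carbon monoxide and, from the remaining atoms, an alpha-oxoketene: C1 is now a ketone carbon that carries the aryl group, and C10, with its chlorine, is the ketene carbon bonded to C4.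

No structure is optimised anew for either level: the geometries are those of B3LYP-D3(BJ)/def2-SVP; the numbers compared are electronic energies in the gas phase; the two barriers have the same kind of zero: the reactant at its lowest located minimum; two barriers that lie 1.0 kcal/mol or less apart count as too close to call.

At B3LYP-D3(BJ)/def2-SVP the barrier is 33.4 kcal/mol for the 2-methoxyphenyl member and 35.0 kcal/mol for the 4-acetylphenyl member: the 2-methoxyphenyl member has the lower barrier, by 1.6 kcal/mol.

The 2-methoxyphenyl member's barrier stands at 31.7 kcal/mol and the 4-acetylphenyl member's at 32.6 kcal/mol at ωB97M-V/def2-TZVP: 0.9 kcal/mol apart, and so too close to call.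

With the change of level the 2-methoxyphenyl member's barrier moves by -1.7 kcal/mol and the 4-acetylphenyl member's by -2.4 kcal/mol; with its sign, as the 4-acetylphenyl member's barrier less the 2-methoxyphenyl member's, the gap reads +1.6 kcal/mol and then +0.9 kcal/mol: a move of 0.7 kcal/mol.

Over 345 counted pairs, made of 238 reactions of this class, the sizes of the moves have these medians: 0.7 kcal/mol for a barrier, 0.5 kcal/mol for a gap; for eight of ten gaps the move is 1.9 kcal/mol or less; 196 of the pairs have a gap that is called at B3LYP-D3(BJ)/def2-SVP: at ωB97M-V/def2-TZVP the order is kept in 171 of these, turned round in 2 and too close to call in 23; the count takes in this pair too.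

As for a further pair of this class, take the gap at B3LYP-D3(BJ)/def2-SVP as the estimate of the gap at ωB97M-V/def2-TZVP, usually to within 1.9 kcal/mol; a barrier by itself moves by 0.7 kcal/mol in the median, more than a gap (0.5 kcal/mol) but less than twice as far; these numbers leave aside how near either level comes to the truth.

This pair's gap moves by 0.7 kcal/mol, within the allowance of 1.9 kcal/mol; the 2-methoxyphenyl member has the lower barrier at B3LYP-D3(BJ)/def2-SVP; at ωB97M-V/def2-TZVP the two are too close to call.

How often such an estimate holds was counted on some computed cases of the class; for further cases it may hold less often.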